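In `Cl[C:6]1=[CH:2]C[CH:3]=[CH:5]1.CCC[CH:1]=[O:8]>>CCC[C@H:1]1[C@@H:3]2C[C@@H:2]([C:6](Cl)=[CH:5]2)[O:8]1`, the propyl member of a series of four, two bonds have to be made, C3-C1 and C2-O8, and none is drawn as breaking. The diene `Cl[C:6]1=[CH:2]C[CH:3]=[CH:5]1` offers C2 and C3 as its two ends, with a methylene carbon linking them and chlorine standing on C6. The aldehyde `CCC[CH:1]=[O:8]` offers C1 and O8. As drawn, C1-O8 drops to a single bond, C3-C5 drops to a single bond and C6-C2 drops to a single bond, while C5-C6 rises to a double bond. At the transition state the reacting atoms C1, C3, C5, C6, C2 and O8 form a ring of six atoms, in all four members. The methylene carbon stands outside that ring, as a bridge between C2 and C3 in the product `CCC[C@@H:1]1[O:8][C@H:2]2C[C@@H:3]1[CH:5]=[C:6]2Cl`, and chlorine remains on C6.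

The diene is the same throughout. Its chlorine-bearing C6 is bonded to C2, the end that takes up O8, while C3 is joined to C6 through C5. What differs is the group on C1, the aldehyde carbon that takes up C3. That group stands directly on a reacting atom. In the propyl member it is an open chain of three carbons. The acetoxymethyl member brings `CC(=O)OC[CH:1]=[O:8]`, where a methylene carbon on C1 carries the ester oxygen. The oxazol-2-yl member brings `[O:8]=[CH:1]c1ncco1`, where C1 stands on the ring carbon between the ring nitrogen and the ring oxygen. The cyclobutyl member brings `[O:8]=[CH:1]C1CCC1`, where C1 stands on a ring of four carbons.

The drawings allow two groupings. By composition, the propyl and cyclobutyl groups hold carbon and hydrogen alone, and the acetoxymethyl and oxazol-2-yl groups add other elements. By the atom attached to C1, three members have a saturated carbon there, and the oxazol-2-yl member has a ring carbon with a double bond. How high is the barrier for each group on C1? And what else changes from member to member along with it?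

What follows is electronic energy at ωB97M-V/def2-TZVP on geometries from B3LYP-D3(BJ)/def2-SVP in the gas phase, with each barrier counted from the separated molecules, wherever nothing else is named. In rising order of the barrier in electronic energy above the separated molecules at ωB97M-V/def2-TZVP//B3LYP-D3(BJ)/def2-SVP in the gas phase: the oxazol-2-yl member, 18.1 kcal/mol; the acetoxymethyl member, 19.6 kcal/mol; the cyclobutyl member, 20.9 kcal/mol; the propyl member, 22.9 kcal/mol. Across the four aldehydes the calculation spans a range of 4.8 kcal/mol between the lowest and the highest value of the barrier in electronic energy above the separated molecules at ωB97M-V/def2-TZVP//B3LYP-D3(BJ)/def2-SVP in the gas phase in the series.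

Attention now moves to the transition states, and here the bond orders are of Wiberg's kind, in the IAO basis and the charges are IAO charges, at B3LYP-D3(BJ)/def2-SVP. The transition state is central in all four members. How far has C3-C1 come in each member? C3-C1 has made 53% of its change in bond order at the transition state of the propyl member, and C3-C1 has made 53% of its change in bond order at the transition state of the acetoxymethyl member. In the two remaining members, C3-C1 has made 52% of its change in bond order at the transition state of the cyclobutyl member, and C3-C1 has made 50% of its change in bond order at the transition state of the oxazol-2-yl member.

The second new bond is C2-O8, which joins the aldehyde oxygen to the diene. In rising order of the share of its change in bond order that C2-O8 has made at the transition state: the acetoxymethyl member, 37%, and the propyl member, 38%, and the cyclobutyl member, 40%, about the same; the oxazol-2-yl member, 46%. For one member the two bonds can be set side by side: C3-C1 and C2-O8 are about equally far along at the transition state of the oxazol-2-yl member.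

What distance separates C2 from O8 in these structures? The optimised geometries have C2-O8 at 2.04 Å at the transition state of the propyl member and C2-O8 at 2.06 Å at the transition state of the acetoxymethyl member. The other two geometries have C2-O8 at 2.02 Å at the transition state of the cyclobutyl member and C2-O8 at 1.95 Å at the transition state of the oxazol-2-yl member.

The charges come next, on the two aldehyde atoms that react. In rising order of the charge on C1 at the transition state: the oxazol-2-yl member, 0.11 e; the acetoxymethyl member, 0.14 e, and the cyclobutyl member, 0.15 e, and the propyl member, 0.15 e, about the same. At the oxygen end of the same group, in rising order of the charge on O8 at the transition state: the propyl member, -0.47 e, and the acetoxymethyl member, -0.46 e, and the cyclobutyl member, -0.46 e, about the same; the oxazol-2-yl member, -0.43 e.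

Now the reaction energies. In rising order of the reaction energy in electronic energy between the separate, relaxed molecules of the two sides at ωB97M-V/def2-TZVP//B3LYP-D3(BJ)/def2-SVP in the gas phase: the acetoxymethyl member, -14.3 kcal/mol; the oxazol-2-yl member, -12.8 kcal/mol, and the cyclobutyl member, -12.4 kcal/mol, about the same; the propyl member, -11.2 kcal/mol. Does the reaction energy go along with the barrier here?

Among the four members, in four of the five pairs that differ in both, the lower barrier in electronic energy above the separated molecules at ωB97M-V/def2-TZVP//B3LYP-D3(BJ)/def2-SVP in the gas phase goes with the lower reaction energy between the separate, relaxed molecules of the two sides, in the other one with the higher; in one further pair the barrier differs though the reaction energy does not.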